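Begin at the reactant end of the path, before any bond has started to change. What lies there? One neutral molecule, and the whole step, written with labels on its reacting atoms, is `C[c:2]1[n:3][n:9](-c2ccc(C#N)cc2)[c:6](=O)[o:1]1>>C[C:2]#[N+:3][N-:9]c1ccc(C#N)cc1.O=[C:6]=[O:1]`. The step drawn here, read from left to right, is a loss of carbon dioxide from a 1,3,4-oxadiazol-2(3H)-one to a nitrile imine.

Now read the reactant atom by atom. The ring as drawn has five atoms. Going round it from the oxygen, you meet O1, then C2, N3, N9 and C6, and C6 closes back onto O1.

What sits on these atoms? C2 carries a methyl group. N3 carries no substituent, and its ring neighbours are C2 and N9. N9 carries an aryl group: a benzene ring with a cyano group para to N9. C6 carries a carbonyl oxygen outside the ring, and its ring neighbours are N9 and O1. O1 carries nothing beyond its two ring neighbours, C2 and C6.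

Which bonds have to go? Two bonds break: C2-O1 and N9-C6. No new bond forms between atoms that were apart. Look at where the two cuts fall: these are the two ring bonds that hold the unit of C6 and O1 to the rest of the ring. The ring therefore opens at two places and gives two molecules.

What do you get? One product is carbon dioxide, `O=[C:6]=[O:1]`, made of C6, its carbonyl oxygen and O1, and C6-O1 is drawn there as a double bond. The other is the nitrile imine, `C[C:2]#[N+:3][N-:9]c1ccc(C#N)cc1`, an open chain of C2, N3 and N9. In it the methyl group still sits on C2, C2-N3 is drawn as a triple bond, N3 stays bonded to N9, and the aryl group with its cyano group still sits on N9. This product is drawn with a formal positive charge on N3 and a formal negative charge on N9, whereas the reactant is drawn with no formal charges. The methyl group and the cyano group have no bond on the list of those that change.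

Energies are electronic, at B3LYP-D3(BJ)/def2-SVP in the gas phase, counted from the minimum at the reactant end of the path; how far a bond has come means the share made of its change in Wiberg bond order between the path's two ends. 53.2 kcal/mol up to the saddle point, +36.4 kcal/mol from end to end of the path. The saddle point has C2-O1 at 2.26 Å (bond order 0.16) and N9-C6 at 1.79 Å (bond order 0.51). On the mean the two breaking bonds have come 70% of their way at the saddle point; the 44 steps of its class computed alike show a median of 70%, eight of ten between 68% and 70%: this step lies at the upper edge of that span, within a point of its end. Cut in two at their median reaction energy, +37.1 kcal/mol, these steps stand so: the less uphill half has its saddle points at a median of 70%, the other half at 70%: within a point of each other: in this class the two halves do not part; this step is of the less uphill half. Three classes, computed alike and ordered by their median reaction energies, each with that median and, behind it, the median of how far the bonds have come at its saddle points: 39 steps of the kind a gas-phase shift of a hydrogen from oxygen to silicon within the Lewis adduct of a silylene with a single water or alcohol molecule, the second half of the insertion into the O-H bond: -55.9 kcal/mol, 60%; 148 steps of the kind a transfer of two hydrogens from an amine borane to a carbonyl group: -16.1 kcal/mol, 38%; this step's own class, 44 steps: +37.1 kcal/mol, 70%. Over the steps of this step's class the bond in C2-O1's place is the further along at the saddle point in 98 of every 100, the one in N9-C6's place in 0; in 2 the two are level or no call can be made; in this step C2-O1 is the further along. On a next step of this step's class allow for 2 points to either side of the class's median: eight of ten or more of its steps lie within that.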